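Look first at what sits on the reacting atoms, and take `CC[CH:3]=[N+:6]=[N-:2]` as your example. C3 carries one hydrogen and an ethyl group, N6 stands in the middle of the diazo unit, and N2 is its terminal nitrogen. Now look at the partner, `c1ccc([C:8]#[CH:4])nc1`. C4 is the alkyne end that carries a hydrogen. C8 is the alkyne carbon that carries the pyridine ring, attached through the ring carbon next to the ring nitrogen.

What happens when the two meet? Here is the reaction as drawn: `CC[CH:3]=[N+:6]=[N-:2].c1ccc([C:8]#[CH:4])nc1>>CC[C@H:3]1[N:6]=[N:2][C:8](c2ccccn2)=[CH:4]1`. Two bonds form, C3-C4 and N2-C8, and in the drawing C3-N6 drops to a single bond and C4-C8 drops from a triple to a double bond. At the transition state the reacting atoms form a ring of five atoms. That holds for every member of this series.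

So what differs from member to member? The alkyne stays the same, and the change sits on C3, directly on an atom that takes up a new bond. You can sort the four members into two groups by the atom attached to C3. In the ethyl member and in the methyl member, `CC=[N+]=[N-]`, that atom is a saturated carbon. In the methoxycarbonyl member, `COC(=O)C=[N+]=[N-]`, and the acetyl member, `CC(=O)C=[N+]=[N-]`, it is a carbonyl carbon. That carbonyl carbon bears a methoxy oxygen in the first case and a methyl group in the second.

What would you forecast from these drawings alone? The forecaster reasoned that the diazo compound would react mainly as the electron-rich partner. It reasoned that anything raising the energy of the filled frontier orbital would lower the barrier. Anything pulling electron density out of C3 should raise it. Alkyl groups were expected to push electron density onto C3. Ethyl was thought to be a slightly better donor than methyl, and the ethyl member should therefore sit marginally below the methyl member. A carbonyl group on C3 was expected to do the opposite by drawing the charge of the dipole onto oxygen. The forecaster argued that the ester would be the milder of the two carbonyl groups, because its alkoxy oxygen would feed density back into the carbonyl. The methoxycarbonyl member should then sit below the acetyl member, with both above the two alkyl members.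

Time for energies. Unless the sentence names something else, read every energy as electronic energy at ωB97M-V/def2-TZVP on geometries from B3LYP-D3(BJ)/def2-SVP in the gas phase and every barrier as measured from the separated molecules.

How high are the barriers? The blind forecast that the barriers would rise in the order the ethyl member, the methyl member, the methoxycarbonyl member and the acetyl member does not hold: in rising order of the barrier in electronic energy above the separated molecules at ωB97M-V/def2-TZVP//B3LYP-D3(BJ)/def2-SVP in the gas phase: the ethyl member, 11.9 kcal/mol, and the methyl member, 12.7 kcal/mol, about the same; the acetyl member, 16.5 kcal/mol; the methoxycarbonyl member, 18.0 kcal/mol. The whole series spans a range of 6.1 kcal/mol between the lowest and the highest value of the barrier in electronic energy above the separated molecules at ωB97M-V/def2-TZVP//B3LYP-D3(BJ)/def2-SVP in the gas phase in the series.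

Take the reaction energies next. In rising order of the reaction energy in electronic energy between the separate, relaxed molecules of the two sides at ωB97M-V/def2-TZVP//B3LYP-D3(BJ)/def2-SVP in the gas phase: the ethyl member, -63.5 kcal/mol, and the methyl member, -63.2 kcal/mol, about the same; the acetyl member, -53.0 kcal/mol; the methoxycarbonyl member, -51.8 kcal/mol.

Does the reaction energy go along with the barrier here?

Among the four members, in every pair that differs in both, the lower barrier in electronic energy above the separated molecules at ωB97M-V/def2-TZVP//B3LYP-D3(BJ)/def2-SVP in the gas phase goes with the lower reaction energy between the separate, relaxed molecules of the two sides.

Now turn to the geometry at the saddle point, beginning with the two alkyl members. The optimised structures have C3-C4 at 2.15 Å at the transition state of the ethyl member, beside C3-C4 at 2.17 Å at the transition state of the methyl member. For the two carbonyl members you find C3-C4 at 2.12 Å at the transition state of the methoxycarbonyl member, beside C3-C4 at 2.11 Å at the transition state of the acetyl member.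

Does the C3-C4 distance at the transition state go along with the barrier?

Among the four members, in every pair that differs in both, the lower barrier in electronic energy above the separated molecules at ωB97M-V/def2-TZVP//B3LYP-D3(BJ)/def2-SVP in the gas phase goes with the longer C3-C4 distance at the transition state; in two further pairs the barrier differs though that distance does not.

Now for the other forming bond, N2-C8. In rising order of the length of N2-C8 at the transition state: the acetyl member, 2.38 Å, and the methoxycarbonyl member, 2.40 Å, about the same; the methyl member, 2.54 Å, and the ethyl member, 2.55 Å, about the same.

And does the N2-C8 distance at the transition state go along with the barrier?

Among the four members, in every pair that differs in both, the lower barrier in electronic energy above the separated molecules at ωB97M-V/def2-TZVP//B3LYP-D3(BJ)/def2-SVP in the gas phase goes with the longer N2-C8 distance at the transition state; in one further pair the barrier differs though that distance does not.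

The bond orders are of Wiberg's kind, in the IAO basis, at B3LYP-D3(BJ)/def2-SVP.

Where on the path do these saddle points stand? The transition state is early in all four members. Start with the methyl group on C3. C3-C4 has made 32% of its change in bond order at the transition state of the methyl member, and N2-C8 has made 16% of its change in bond order. C3-C4 is further along than N2-C8 at the transition state of the methyl member. What about the ethyl group? C3-C4 has made 32% of its change in bond order at the transition state of the ethyl member, and N2-C8 has made 16% of its change in bond order. Here too, at the transition state of the ethyl member, C3-C4 is further along than N2-C8. Then come the two carbonyl groups. C3-C4 has made 35% of its change in bond order at the transition state of the methoxycarbonyl member, and N2-C8 has made 21% of its change in bond order. Last, C3-C4 has made 36% of its change in bond order at the transition state of the acetyl member, and N2-C8 has made 22% of its change in bond order.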